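If I swap the trifluoromethyl group on this ring for a methyl group, what happens to its reaction with the alkyne?

Let us begin with the drawings and leave the energies aside for a moment. The trifluoromethyl member, with labels on the reacting atoms, is `O=c1o[cH:6][cH:3][c:7](C(F)(F)F)[cH:2]1.C[C:1]#[C:8]C>>C[C:1]1=[C:8](C)[C@@H:6]2OC(=O)[C@H:2]1[C:7](C(F)(F)F)=[CH:3]2`. The methyl member starts from `C[c:7]1[cH:3][cH:6]oc(=O)[cH:2]1` and meets the same alkyne, `C[C:1]#[C:8]C`. In both members two bonds form, C2-C1 and C6-C8, and the alkyne carbons C1 and C8 end up bridging C2 and C6 of the ring.

Now find the group that was changed. It sits on C7. C7 takes no new bond to the alkyne; it is joined to C2 on one side and to C3 on the other. The group therefore stands next to C2, an atom that gains a bond, and two ring bonds away from C6, the other atom that gains one. In the drawn product, C7-C3 is a double bond, while C2-C7 and C3-C6 are single bonds, and C1-C8 has gone from a triple to a double bond.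

That gives us two things to ask. How high is the barrier in each member? And what does each transition state look like at the two new bonds?

Take the barrier to begin with. The level is ωB97M-V/def2-TZVP//B3LYP-D3(BJ)/def2-SVP in the gas phase and the energies are given in electronic energy, unless something else is named; a barrier is counted from the separated molecules. For this pair, from the trifluoromethyl member to the methyl member the barrier in electronic energy above the separated molecules at ωB97M-V/def2-TZVP//B3LYP-D3(BJ)/def2-SVP in the gas phase goes up by 3.5 kcal/mol, from 22.8 kcal/mol to 26.3 kcal/mol.

To look inside the transition states, we need two terms: by bond order is meant the Wiberg bond order in the IAO basis, by charge the IAO charge, at B3LYP-D3(BJ)/def2-SVP. Along the path, the transition state is early in both members.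

The group stands beside C2. The bond to ask about next is therefore C2-C1: how far has it come in each member, and what charge sits on C2 and on C1? Then comes C6-C8, two ring bonds from the group: how far has that one come, and what charges do C6 and C8 carry? In the calculation, the two members are about the same in the share of its change in bond order that C2-C1 has made, the share of its change in bond order that C6-C8 has made, the charge on C2, the charge on C6, the charge on C1 and the charge on C8, all at the transition state.

Where does the step end for each member? The computed answer is that the reaction energy in electronic energy between the separate, relaxed molecules of the two sides at ωB97M-V/def2-TZVP//B3LYP-D3(BJ)/def2-SVP in the gas phase for the methyl member, -36.8 kcal/mol, is higher than that for the trifluoromethyl member, -39.8 kcal/mol.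

Finally, for the two barriers, the barrier in electronic energy above the separated molecules at B3LYP-D3(BJ)/def2-SVP in the gas phase for the methyl member, 22.2 kcal/mol, is higher than that for the trifluoromethyl member, 18.6 kcal/mol.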